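Which groups sit on the reacting atoms? Read them off this step: `CC[C@@H:4]([CH2:3]C(F)F)[O:2][C:6](SC)=[S:7]>>CC/[CH:4]=[CH:3]\C(F)F.CS[C:6](=[O:2])[SH:7]`. On the left, C4 carries an ethyl group and O2, and O2 links it to C6. C6 is doubly bonded to S7 and also bears a methylthio group. Next door, C3 carries H3 and a difluoromethyl group.

What must change to reach the right-hand side? The H3-S7 bond forms, H3-C3 breaks and C4-O2 breaks. C3-C4 rises to a double bond, O2-C6 rises to a double bond, and C6-S7 drops to a single bond. The step drawn here, read from left to right, is a Chugaev elimination.

The calculation locates the saddle point at B3LYP-D3(BJ)/def2-SVP, and there the reacting atoms form a ring of six atoms. The saddle point and the minima on both sides were optimised at that level, and every other level in this case is a single point on those geometries. What barrier does each level give for this saddle point? By how much does each differ from the geometry's own level?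

Here the level is B3LYP-D3(BJ)/def2-SVP in the gas phase, energies are told in electronic energy and a barrier is measured from the reactant at its lowest located minimum, save where something else is named. For this step the calculation arrives at a barrier that comes to 37.6 kcal/mol above the reactant at its lowest located minimum, in electronic energy at B3LYP-D3(BJ)/def2-SVP in the gas phase. Change the basis set and you meet a barrier that comes to 38.7 kcal/mol above the reactant at its lowest located minimum, in electronic energy at B3LYP-D3(BJ)/6-31G(d)//B3LYP-D3(BJ)/def2-SVP in the gas phase. The next level brings a barrier that comes to 40.1 kcal/mol above the reactant at its lowest located minimum, in electronic energy at PBE0-D3(BJ)/def2-SVP//B3LYP-D3(BJ)/def2-SVP in the gas phase. Then you read a barrier that comes to 43.6 kcal/mol above the reactant at its lowest located minimum, in electronic energy at ωB97X-D/def2-SVP//B3LYP-D3(BJ)/def2-SVP in the gas phase. The remaining level gives a barrier that comes to 39.9 kcal/mol above the reactant at its lowest located minimum, in electronic energy at ωB97X-D/6-311+G(d,p)//B3LYP-D3(BJ)/def2-SVP in the gas phase.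

Now, what about the two ends of the step? Take the levels in the same order. The step starts with a reaction energy of 19.7 kcal/mol between the separate, relaxed molecules of the two sides, in electronic energy at B3LYP-D3(BJ)/def2-SVP in the gas phase. Beside it stands a reaction energy of 22.3 kcal/mol between the separate, relaxed molecules of the two sides, in electronic energy at B3LYP-D3(BJ)/6-31G(d)//B3LYP-D3(BJ)/def2-SVP in the gas phase. The next level brings a reaction energy of 23.3 kcal/mol between the separate, relaxed molecules of the two sides, in electronic energy at PBE0-D3(BJ)/def2-SVP//B3LYP-D3(BJ)/def2-SVP in the gas phase. Then you read a reaction energy of 20.7 kcal/mol between the separate, relaxed molecules of the two sides, in electronic energy at ωB97X-D/def2-SVP//B3LYP-D3(BJ)/def2-SVP in the gas phase. The remaining level gives a reaction energy of 14.5 kcal/mol between the separate, relaxed molecules of the two sides, in electronic energy at ωB97X-D/6-311+G(d,p)//B3LYP-D3(BJ)/def2-SVP in the gas phase.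

Back to the saddle point: how far does each barrier lie from the one at the geometry's own level? Keep the same order once again. From B3LYP-D3(BJ)/def2-SVP to B3LYP-D3(BJ)/6-31G(d)//B3LYP-D3(BJ)/def2-SVP the barrier, counted from the reactant at its lowest located minimum, rises by 1.1 kcal/mol; both barriers are in electronic energy in the gas phase. Then, from B3LYP-D3(BJ)/def2-SVP to PBE0-D3(BJ)/def2-SVP//B3LYP-D3(BJ)/def2-SVP the barrier, counted from the reactant at its lowest located minimum, rises by 2.5 kcal/mol; both barriers are in electronic energy in the gas phase. For the next level, from B3LYP-D3(BJ)/def2-SVP to ωB97X-D/def2-SVP//B3LYP-D3(BJ)/def2-SVP the barrier, counted from the reactant at its lowest located minimum, rises by 6.0 kcal/mol; both barriers are in electronic energy in the gas phase. And for the remaining level, from B3LYP-D3(BJ)/def2-SVP to ωB97X-D/6-311+G(d,p)//B3LYP-D3(BJ)/def2-SVP the barrier, counted from the reactant at its lowest located minimum, rises by 2.3 kcal/mol; both barriers are in electronic energy in the gas phase.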